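`[H]/N=C(/C[NH:5][CH:2](C)[CH3:3])[C:7]#[N:6]`

Let us walk round the ring of atoms in which the bonds change. Start at N5, step to C2, on to C3, then to H3, across to N6, on to C7, and back to N5. The reacting atoms form a ring of six atoms at the transition state, and you can trace every bond of this case on that circuit.

Here is the reactant with its labels: `[H]/N=C(/C[NH:5][CH:2](C)[CH3:3])[C:7]#[N:6]`. You see an isopropyl group on the amine nitrogen N5, a methylene link, an imine carbon, and on that carbon the cyano group made of C7 and N6. The products are propene, `C[CH:2]=[CH2:3]`, and a cyclic molecule, `[H]/N=C1/C[NH:5]/[C:7]1=[N:6]\[H]`.

What has to happen? N5-C7 forms, and that closes a four-membered ring in the second product. N6-H3 forms, which turns the cyano nitrogen into an imine nitrogen. C3-H3 breaks, and C2-N5 breaks, which sets the propene free. C2-C3 rises to a double bond.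

That leaves you with questions. How high is the climb? Where on the path does the transition state lie? Do the ring closure at N5 and the departure of the isopropyl carbon from N5 go together, or one after the other?

Two conventions, then we set off. For the bonds, the charges are IAO charges and the bond orders are of Wiberg's kind, in the IAO basis. For the energies, what follows is electronic energy at B3LYP-D3(BJ)/def2-SVP in the gas phase wherever nothing else is named, with each barrier counted from the minimum at the reactant end of the path.

Now stop in the middle of the path and look at N5, which holds both the carbon it is to give up and the carbon it is to take on. In the calculation, 51% into the stretch of the path in which the bonds change, the electronic energy at B3LYP-D3(BJ)/def2-SVP in the gas phase stands at 62.2 kcal/mol above the minimum at the reactant end of the path; N5-C7 is 1.60 Å long (bond order 0.64), N6-H3 is 1.60 Å long (0.15), C3-H3 is 1.14 Å long (0.76), C2-N5 is 1.72 Å long (0.80).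

Where is the top? On this path the transition state comes at 62% of the stretch of the path in which the bonds change. The climb to it comes out as a barrier of 75.3 kcal/mol in electronic energy above the minimum at the reactant end of the path at B3LYP-D3(BJ)/def2-SVP in the gas phase. A second level on the same geometry gives a barrier of 81.6 kcal/mol in electronic energy above the minimum at the reactant end of the path at ωB97M-V/def2-TZVP//B3LYP-D3(BJ)/def2-SVP in the gas phase.

And the two bonds at N5, which of them moves when? The computed bond orders settle it: along the path C2-N5 lags behind N5-C7.

What remains is the product end. Look there at H3 and its two partners, and at the distance between N5 and the propene carbon C2. Close to the end, 98% into the stretch of the path in which the bonds change, the electronic energy at B3LYP-D3(BJ)/def2-SVP in the gas phase stands at 48.8 kcal/mol above the minimum at the reactant end of the path; N5-C7 is 1.41 Å long (bond order 1.07), N6-H3 is 1.02 Å long (0.88), C3-H3 is 2.20 Å long (0.02), C2-N5 is 2.17 Å long (0.13).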